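At the reactant end of the path, before any bond has started to change, the molecule is a six-membered cyclic ester that carries a benzyl group, and the whole change as drawn is `O=[C:8]1[CH2:1][CH:6]=[CH:4][C@H:3](Cc2ccccc2)[O:2]1>>O=[C:8]=[O:2].c1ccc(C/[CH:3]=[CH:4]\[CH:6]=[CH2:1])cc1`. As drawn, from left to right, this step is a retro-hetero-Diels-Alder loss of carbon dioxide from a 3,6-dihydro-2-pyranone to a diene.

A walk round the ring of the reactant gives the atoms that matter. C8 is the carbonyl carbon. It holds a doubly bonded oxygen outside the ring, and inside the ring it is bonded to the ring oxygen O2 and to the methylene carbon C1. C1 links C8 to C6, and C6 is joined by the ring's carbon-carbon double bond to C4. C4 is bonded to C3, and C3 is bonded to O2, which leads back to C8. The ring thus reads C8, C1, C6, C4, C3, O2, six atoms in all.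

Two bonds of this ring break: C1-C8 breaks, and C3-O2 breaks in the same step. The ring is cut at two places, and this divides its atoms into two sets. One set is C8 and O2, which leave with the carbonyl oxygen as carbon dioxide. O2-C8 rises to a double bond, so that C8 ends with two double bonds to oxygen. The other set is the chain of four carbons C1, C6, C4 and C3, which becomes the diene. In this chain C1-C6 rises to a double bond, C4-C3 rises to a double bond, and C6-C4 drops to a single bond. The double bond of the reactant, in the middle of the chain, thus gives way to two double bonds at its ends. The drawn step joins no two atoms that were apart in the reactant.

The groups on these atoms stay where they are. C1 holds two hydrogens in the reactant and becomes the terminal methylene end of the diene. C6 and C4 hold one hydrogen each. The double bond between C3 and C4 in the diene is drawn with the benzyl group and C6 cis to each other. C3 is the stereocentre of the reactant, drawn with a defined configuration, and it bears one hydrogen and the benzyl group, whose methylene carbon joins C3 to the phenyl ring.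

A bond's progress is the share made of its change in Wiberg bond order from end to end of the path; the energies, electronic, in the gas phase, at B3LYP-D3(BJ)/def2-SVP, count from the minimum at the reactant end of the path. The step has a barrier of 43.0 kcal/mol and a reaction energy of +2.1 kcal/mol. The saddle point in numbers: C1-C8 1.79 Å (bond order 0.60) and C3-O2 2.24 Å (bond order 0.24). There the two breaking bonds have come 56% of their way on the mean; in its class, 409 steps computed alike, the median is 53% and eight of ten lie between 50% and 56%: this step lies at the upper edge of that span. Of these steps the half with a reaction energy of -0.4 kcal/mol or under has its saddle points at a median of 53%, the other half at 54%: in this class the two halves do not part clearly; this step is of the half with the higher reaction energies. Three classes, computed alike and ordered by their median reaction energies, each with that median and, behind it, the median of how far the bonds have come at its saddle points: a diimide reduction of an alkyne, 67 steps: -89.5 kcal/mol, 15%; a transfer of two hydrogens from an amine borane to an imine, 36 steps: -19.1 kcal/mol, 38%; this step's class, 409 steps: -0.4 kcal/mol, 53%. In 0 of every 100 steps of this step's class the bond that stands in C1-C8's place is further along at the saddle point than the one in C3-O2's, in 100 the other way round; in 0 the two are level or no call can be made; in this step C3-O2 is the further along.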